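Start with what sits on the atoms that react. In `O=C(C(F)(F)F)/[CH:1]=[CH:4]\[CH2:3][O:7][CH:9]=[CH2:2]` the alkene carbon C1 carries a carbonyl group, and that carbonyl carbon carries a trifluoromethyl group. C4 is the other alkene carbon, and the drawing puts the carbonyl group and C3 on the same side of the double bond between them. C3 is a methylene joined to O7, the ether oxygen. On the other side of O7 stands C9, which has one hydrogen and a double bond to C2, a bare methylene end. That makes six atoms in a row: C1, C4, C3, O7, C9, C2, with an alkene at each end of the row and the oxygen between them.

The two ends of the row are the atoms that meet. The step is `O=C(C(F)(F)F)/[CH:1]=[CH:4]\[CH2:3][O:7][CH:9]=[CH2:2]>>O=C(C(F)(F)F)[C@H:1]([CH2:2][CH:9]=[O:7])[CH:4]=[CH2:3]`. C2-C1 forms and O7-C3 breaks. C9-O7 rises to a double bond, and C9 becomes an aldehyde carbon. C3-C4 rises to a double bond, and C3 and C4 become a vinyl group on C1. C2-C9 drops to a single bond, and C4-C1 drops to a single bond. The carbonyl group with its trifluoromethyl group stays on C1, which now also holds the vinyl group and the new carbon chain to the aldehyde: `C=C[C@@H](CC=O)C(=O)C(F)(F)F`.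

The fork here lies in no bond. Both paths have this same list of changes, both start from `[CH2:2]=[CH:9][O:7][CH2:3]/[CH:4]=[CH:1]\C(=O)C(F)(F)F`, both end at `[CH2:3]=[CH:4][C@@H:1]([CH2:2][CH:9]=[O:7])C(=O)C(F)(F)F`, and in both the reacting atoms form a ring of six atoms at the transition state, with the carbonyl group on C1 s-cis to the reacting C4-C1 double bond on each path. They go by different names: one is the boat path, the other the chair path. That leaves three questions. How far have C2-C1 and O7-C3 come at each transition state? What barrier does each path have? And what in the geometry goes with the barrier?

Saying how far a bond has come needs a yardstick, and here bond orders are Wiberg bond orders in the IAO basis, at B3LYP-D3(BJ)/def2-SVP. Take the boat path. Its optimised transition state has 2.50 Å for C2-C1 and 2.03 Å for O7-C3 at the boat transition state. Of the two bonds, C2-C1 has made 26% of its change in bond order, and O7-C3 has made 64% of its change in bond order. The chair path comes next, and its optimised structure has 2.37 Å for C2-C1 and 1.97 Å for O7-C3 at the chair transition state. On the same yardstick, C2-C1 has made 30% of its change in bond order, and O7-C3 has made 59% of its change in bond order. As for the place of these structures along the path, the transition state is central in both paths.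

Now the energies. What follows is electronic energy at ωB97M-V/def2-TZVP on geometries from B3LYP-D3(BJ)/def2-SVP in the gas phase wherever nothing else is named, with each barrier counted from the reactant at its lowest located minimum. For reactant and product, the calculation finds that the reaction energy in electronic energy between the separate, relaxed molecules of the two sides at ωB97M-V/def2-TZVP//B3LYP-D3(BJ)/def2-SVP in the gas phase on the boat path, -15.2 kcal/mol, and that on the chair path, -15.2 kcal/mol, are about the same. Next come the barriers. In the calculation, going from the boat path to the chair path lowers the barrier in electronic energy above the reactant at its lowest located minimum at ωB97M-V/def2-TZVP//B3LYP-D3(BJ)/def2-SVP in the gas phase by 6.5 kcal/mol, from 41.8 kcal/mol to 35.3 kcal/mol. On that count, the chair path is favoured over the boat path, of the paths computed. The calculation also has a second pair of barriers: the barrier in electronic energy above the reactant at its lowest located minimum at B3LYP-D3(BJ)/def2-SVP in the gas phase on the chair path, 28.3 kcal/mol, is lower than that on the boat path, 33.6 kcal/mol.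

Back to the geometries, one bond at a time. For the forming bond, C2-C1 at the boat transition state, 2.50 Å, is longer than that bond at the chair transition state, 2.37 Å. On its progress, the share of its change in bond order that C2-C1 has made at the boat transition state, 26%, and that at the chair transition state, 30%, are about the same. Which of the two bonds has come further on each path? O7-C3 is further along than C2-C1 at the boat transition state, and at the chair transition state, O7-C3 is further along than C2-C1. For the breaking bond, O7-C3 at the chair transition state, 1.97 Å, is shorter than that bond at the boat transition state, 2.03 Å. Does the O7-C3 distance at the transition state go along with the barrier in this pair?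

In this pair the lower barrier in electronic energy above the reactant at its lowest located minimum at ωB97M-V/def2-TZVP//B3LYP-D3(BJ)/def2-SVP in the gas phase goes with the shorter O7-C3 distance at the transition state.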